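The bonds to be made and broken all stand in this drawing: `COc1ccc([C:9]2=[C:7](Cl)[CH2:2][C:4](=[O:1])[CH2:3]2)cc1>>COc1ccc([C:9]([C:7](Cl)=[CH2:2])=[CH2:3])cc1.[C-:4]#[O+:1]`. Two bonds break, C2-C4 and C3-C4, and both belong to the carbonyl carbon C4. No bond forms between atoms that were apart in the reactant. Every other change is a change of bond order. C2-C7 rises to a double bond. C9-C3 rises to a double bond. C7-C9 drops to a single bond. C4-O1, the double bond of the ketone, ends up as the triple bond of carbon monoxide, drawn with a formal minus charge on C4 and a formal plus charge on O1.

Now look at what carries those bonds. The reactant is a five-membered ring made of C9, C7, C2, C4 and C3. C9 and C7 share the ring's double bond. C9 bears a benzene ring with a methoxy group opposite the point of attachment, and C7 bears the chlorine. C2 and C3 are methylene groups, one on each side of the ketone carbon C4.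

Lift C4 and O1 out of the ring and a chain of four carbons remains, running C2, C7, C9, C3. The chlorine stays on C7, the aryl group stays on C9, and no hydrogen moves. C2 and C3 become the two methylene ends of a diene, and its two inner carbons carry the chlorine and the aryl group. One molecule goes in and two come out.

The electrons can be counted with arrows. The pair from C2-C4 goes to C2-C7, the second pair of C7-C9 goes to C9-C3, and the pair from C3-C4 ends as the lone pair on C4. A lone pair on O1 goes into C4-O1.

How high is the saddle point between this ring and the two products?

No structure was relaxed in a solvent: each number there rests on single points at the gas-phase geometries and is set against the gas phase; energies are electronic, at B3LYP-D3(BJ)/def2-SVP, the barrier counted from the minimum at the reactant end of the path; 0.5 kcal/mol or less counts as about the same.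

For this loss of carbon monoxide, the calculation arrives at a barrier of 57.2 kcal/mol in the gas phase.

For acetonitrile, the conductor-like model raises the barrier by 1.7 kcal/mol; SMD raises it by 3.7 kcal/mol.

For toluene, the conductor-like model raises the barrier by 1.0 kcal/mol; SMD raises it by 3.2 kcal/mol.

Acetonitrile leaves the barrier 0.7 kcal/mol above where toluene leaves it, both in the conductor-like model.

Charges are IAO charges.

The labelled atoms are the ring carbons C2, C3, C4, C7 and C9 and the ketone oxygen O1, and the bonds changing at them are C2-C4 and C3-C4, which break, and C2-C7, C9-C3, C4-O1 and C7-C9, which change bond order.

Signs aside, the labelled atoms bear 0.42 e less charge at the transition state than at the reactant end of the path.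

In every 100 steps computed alike whose labelled atoms bear over 0.10 e less charge, signs aside, at the transition state, acetonitrile in the conductor-like model lowers the barrier in 31, raises it in 34 and leaves it about the same in 35: this step belongs to the 34 with the higher barrier; in SMD acetonitrile raises this step's barrier.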